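In `c1ccc([C:3]#[N+:2][CH2-:6])cc1` a phenyl group sits on C3, and N2, with its formal positive charge, links C3 to the methylene end C6, which bears the formal negative charge. In `COCC[C:4]#[CH:7]` a methoxyethyl chain sits on C4, and C7 carries a hydrogen atom. The product is drawn as `COCC[C:4]1=[CH:7][C:3](c2ccccc2)=[N:2][CH2:6]1`.

The step drawn here, read from left to right, is a 1,3-dipolar cycloaddition of a nitrile ylide to an alkyne.

Which atoms of the two molecules become joined? Two bonds form. C3-C7 forms between the phenyl-bearing carbon of the ylide and the hydrogen-bearing end of the alkyne. C6-C4 forms between the methylene end of the ylide and the chain-bearing carbon of the alkyne.

What do these two bonds make? They close a five-membered ring, whose members in the drawn product are C4, C7, C3, N2 and C6.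

What becomes of the triple bonds? C7-C4, a triple bond in the alkyne, is drawn as a double bond in the ring. The carbon-nitrogen triple bond of the ylide is likewise drawn as a double bond in the ring.

What becomes of the formal charges? The product carries none: the positive charge on N2 and the negative charge on C6 are both absent from its drawing.

The level is B3LYP-D3(BJ)/def2-SVP throughout, and the kind of energy is electronic; as its zero a barrier has the separated molecules; the structures are the gas-phase ones throughout, and a solvent model is laid on them in single-point calculations.

In the gas phase this step's barrier is 8.1 kcal/mol; in a conductor-like polarizable continuum model of acetonitrile it is 9.6 kcal/mol; the shift with the change of medium is +1.5 kcal/mol.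

In the class as counted, 305 steps, the median shift of the barrier is +1.8 kcal/mol; eight of ten lie between +1.1 kcal/mol and +2.6 kcal/mol; this step belongs to those counted and lies within that span.

With a further step of the class in view, to get the barrier in the conductor-like model of acetonitrile, add 1.8 kcal/mol to the one in the gas phase, plus or minus 0.8 kcal/mol (so far does the span reach from its median); the margin speaks of the shift alone and leaves open whether the continuum model is right.

On the present step 8.1 kcal/mol plus 1.8 kcal/mol comes out at 9.9 kcal/mol; in the conductor-like model of acetonitrile the calculation finds 9.6 kcal/mol, and that leaves 0.3 kcal/mol, inside the margin; had nothing been added, 1.5 kcal/mol would lie between the two.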